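In `CC(C)=[C:6]([C-:7]=[NH2+:2])[CH3:3]>>CC(C)=[C:6]=[C:7]([NH2:2])[CH3:3]` the bond to be made is C3-C7 and the bond to be broken is C3-C6. The steps of one class all share one pattern of changing bonds between the same elements; in this step a carbon-carbon bond forms, a carbon-carbon bond breaks, a carbon-carbon single bond becomes a double bond and a carbon-nitrogen double bond becomes a single bond; the members are steps that start from one molecule, taken from a public data set and computed anew. Of a structure only the changing bonds, and which of them have an atom in common, decide on membership; 10 non-hydrogen atoms is the largest member's size. The reactant carries its formal charges on adjacent atoms: C7 bears the negative charge and N2, which holds two hydrogens, the positive one, and the two atoms are joined by a double bond. C7 has no hydrogen and no other substituent; its one further neighbour is C6. C6 in turn holds the methyl carbon C3 and is doubly bonded to a carbon that bears two methyl groups of its own. C3 is the migrating group: a methyl carbon that leaves C6 and lands on the adjacent C7, a shift across one bond. At the saddle point C3, C6 and C7 form a ring of three atoms, and N2 lies outside it. C7-N2 drops to a single bond, and C7-C6 rises to a double bond. The product is a neutral allene: C6 now stands between two double bonds and bears no substituent, C7 bears the methyl group C3 and an amino group at N2, and the formal charges are gone. Geometries from B3LYP-D3(BJ)/def2-SVP; on them electronic energies in the gas phase, barriers from the minimum at the reactant end of the path. From B3LYP/def2-SVP to B3LYP-D3(BJ)/def2-SVP this step's barrier goes from 47.4 kcal/mol to 48.2 kcal/mol: by +0.8 kcal/mol. The class's own record, 137 steps computed alike: a median move of +0.2 kcal/mol, eight of ten from -0.4 kcal/mol to +0.6 kcal/mol: this step lies over the upper end of that span. In the median the class hardly moves, by +0.2 kcal/mol: what matters is the allowance; for a next step computed alike expect the barrier at B3LYP-D3(BJ)/def2-SVP within 0.6 kcal/mol of its barrier at B3LYP/def2-SVP plus the class's median: of the steps counted, eight of ten or more bear that out. Left as it stands, this step's 47.4 kcal/mol at B3LYP/def2-SVP lies 0.8 kcal/mol from its barrier at B3LYP-D3(BJ)/def2-SVP; once the median is added the distance is 0.6 kcal/mol (the sum: 47.6 kcal/mol): within the allowance; the allowance is the greater distance from the median to an end of the span, so a step past the end nearer the median may still lie within it. This step belongs to the 137 steps counted.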